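`C[C:4](=[C:2]=N)/[CH:8]=[CH:9]\C`

The bonds at stake are C9-C2, C4-C2, C4-C8 and C8-C9 in `C[C:4](=[C:2]=N)/[CH:8]=[CH:9]\C>>[H]/N=[C:2]1\[C:4](C)=[CH:8][CH:9]1C`. The steps classed with this one are steps that start from one molecule, taken from a public data set and computed anew; they share one pattern of bonds with it: a carbon-carbon bond forms, a carbon-carbon single bond becomes a double bond and two carbon-carbon double bonds become single bonds. The sorting looks at the changing bonds and at which of them share an atom, at nothing beyond in the molecule; the members hold up to 10 non-hydrogen atoms.

What is the reactant? It is an open-chain ketenimine. C2 stands between two double bonds, one to C4 and one to a nitrogen that bears a single hydrogen. C4 carries a methyl group and is joined by a single bond to C8. C8 bears one hydrogen and a double bond to C9. C9 bears one hydrogen and a methyl group, and that methyl group stands cis to C4 across the double bond.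

What changes between these atoms? C9-C2 forms, joining the methyl-bearing end of the alkene to the central carbon of the ketenimine. C4-C2 drops to a single bond, C4-C8 rises to a double bond, and C8-C9 drops to a single bond.

What is new in the product? It has a four-membered carbon ring, and C2 now bears an imine group outside that ring. C9 is now a saturated ring carbon, bonded to both C2 and C8.

Gas phase, electronic energies, barriers from the minimum at the reactant end of the path; the geometries come from B3LYP-D3(BJ)/def2-SVP.

This step's barrier reads 37.0 kcal/mol at B3LYP/def2-SVP and 36.8 kcal/mol at B3LYP-D3(BJ)/def2-SVP, a move by -0.2 kcal/mol. For that change the class's median is -0.5 kcal/mol over 388 steps computed alike; eight of ten lie between -1.2 kcal/mol and +0.1 kcal/mol; this step lies inside that span. The class's median move is small, -0.5 kcal/mol, so it is the allowance that counts; take the barrier at B3LYP/def2-SVP of a next step computed alike and add the median of its class; the barrier at B3LYP-D3(BJ)/def2-SVP should lie within 0.7 kcal/mol of that: eight of ten or more of the counted steps lay inside. If nothing is added, this step's barrier at B3LYP/def2-SVP is 0.2 kcal/mol off the one at B3LYP-D3(BJ)/def2-SVP; the sum with the median, 36.5 kcal/mol, is 0.3 kcal/mol off, within the allowance; here the barrier at B3LYP/def2-SVP taken as it is lies nearer than the sum. This step is one of the 388 steps counted.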